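Let us start at the board with what is drawn. In `F[C:7](=[CH2:2])[CH:4]=[O:9]`, C2 is a methylene end, C7 beside it carries the fluorine, and C4 on the far side of C7 is the aldehyde carbon, double-bonded to O9. In `C=C[O-:6]`, O6 carries the formal negative charge and sits on a vinyl group. We write the whole step out as `C=C[O-:6].F[C:7](=[CH2:2])[CH:4]=[O:9]>>C=C[O:6][CH2:2]/[C:7](F)=[CH:4]\[O-:9]`. Reading across, O6-C2 forms, C2-C7 drops to a single bond, C7-C4 rises to a double bond and C4-O9 drops to a single bond. The formal negative charge ends up on O9.

As drawn, from left to right, this step is a conjugate addition to an unsaturated carbonyl compound.

What might we have said from these drawings alone? The forecaster reasoned that the anion would be strongly nucleophilic through its oxygen end. The forecaster expected the aldehyde group to activate the alkene. It reasoned that the fluorine on C7 would pull electron density away from C2 and would stabilise the charge developing around C7 and O9. The forecaster argued that both effects should ease the climb. For the overall energy change, the forecaster reasoned that the new carbon-oxygen sigma bond would be worth more than the pi bond lost. It expected no large gain from charge localization because the anion would be delocalized on both sides. It concluded that the step should run downhill.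

Now we need a height, and for that a convention. Unless something else is named, an energy here is an electronic energy at ωB97M-V/def2-TZVP on geometries from B3LYP-D3(BJ)/ma-def2-SVP (with p functions on hydrogen) in a conductor-like polarizable continuum model of dimethyl sulfoxide and a barrier is counted from the separated molecules; the geometries were optimised in that medium too.

The calculation finds a barrier that comes to 4.8 kcal/mol above the separated molecules, in electronic energy at ωB97M-V/def2-TZVP//B3LYP-D3(BJ)/ma-def2-SVP (with p functions on hydrogen) in a conductor-like polarizable continuum model of dimethyl sulfoxide. The blind forecast of 7.0 kcal/mol for the barrier in electronic energy above the separated molecules at ωB97M-V/def2-TZVP//B3LYP-D3(BJ)/ma-def2-SVP (with p functions on hydrogen) in a conductor-like polarizable continuum model of dimethyl sulfoxide was 2.2 kcal/mol too high.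

Next we walk through the kinds of energy, starting from that bare electronic value. The first stop on our walk is a barrier that comes to 6.0 kcal/mol above the separated molecules, in electronic energy with zero-point energy at ωB97M-V/def2-TZVP//B3LYP-D3(BJ)/ma-def2-SVP (with p functions on hydrogen) in a conductor-like polarizable continuum model of dimethyl sulfoxide. Then the board gets a barrier that comes to 5.7 kcal/mol above the separated molecules, in enthalpy at ωB97M-V/def2-TZVP//B3LYP-D3(BJ)/ma-def2-SVP (with p functions on hydrogen) in a conductor-like polarizable continuum model of dimethyl sulfoxide.

The free energy of activation is the difference in Gibbs free energy between the saddle point and the separated reactants, the quantity that enters the rate constant. For our step we write down a barrier that comes to 17.1 kcal/mol above the separated molecules, in free energy (harmonic, 1 atm) at ωB97M-V/def2-TZVP//B3LYP-D3(BJ)/ma-def2-SVP (with p functions on hydrogen) in a conductor-like polarizable continuum model of dimethyl sulfoxide. The low modes are next, and with them we have a barrier that comes to 17.7 kcal/mol above the separated molecules, in free energy (low modes after Grimme, 1 atm) at ωB97M-V/def2-TZVP//B3LYP-D3(BJ)/ma-def2-SVP (with p functions on hydrogen) in a conductor-like polarizable continuum model of dimethyl sulfoxide. The standard state comes at the end of our walk, and the harmonic route stands at a barrier that comes to 15.2 kcal/mol above the separated molecules, in free energy (harmonic, 1 M) at ωB97M-V/def2-TZVP//B3LYP-D3(BJ)/ma-def2-SVP (with p functions on hydrogen) in a conductor-like polarizable continuum model of dimethyl sulfoxide. The route through the low modes stands at a barrier that comes to 15.8 kcal/mol above the separated molecules, in free energy (low modes after Grimme, 1 M) at ωB97M-V/def2-TZVP//B3LYP-D3(BJ)/ma-def2-SVP (with p functions on hydrogen) in a conductor-like polarizable continuum model of dimethyl sulfoxide.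

Now we turn to where the step leads. The path shows a -6.7 kcal/mol reaction energy between the minima at the two ends of the path, in electronic energy at ωB97M-V/def2-TZVP//B3LYP-D3(BJ)/ma-def2-SVP (with p functions on hydrogen) in a conductor-like polarizable continuum model of dimethyl sulfoxide. The geometry method yields a -5.7 kcal/mol reaction energy between the minima at the two ends of the path, in electronic energy at B3LYP-D3(BJ)/ma-def2-SVP (with p functions on hydrogen) in a conductor-like polarizable continuum model of dimethyl sulfoxide. The two sides show a -6.4 kcal/mol reaction energy between the separate, relaxed molecules of the two sides, in electronic energy at ωB97M-V/def2-TZVP//B3LYP-D3(BJ)/ma-def2-SVP (with p functions on hydrogen) in a conductor-like polarizable continuum model of dimethyl sulfoxide. The blind forecast of -8.0 kcal/mol for the reaction energy in electronic energy between the separate, relaxed molecules of the two sides at ωB97M-V/def2-TZVP//B3LYP-D3(BJ)/ma-def2-SVP (with p functions on hydrogen) in a conductor-like polarizable continuum model of dimethyl sulfoxide was 1.6 kcal/mol too low, which counts as a hit.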